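`C[C:1]1=[N+:3]([O-:2])CCC1.COCC[C:9]#[CH:5]`

Start from the drawing. C1 carries a methyl group and sits in a five-membered ring with N3. N3 has a formal positive charge and is bonded to O2, which has a formal negative charge. In the other partner, C5 is the terminal alkyne carbon with its hydrogen, and C9 bears a two-carbon chain that ends in a methyl ether. The reaction as drawn: `C[C:1]1=[N+:3]([O-:2])CCC1.COCC[C:9]#[CH:5]>>COCC[C:9]1=[CH:5][O:2][N:3]2CCC[C@@:1]21C`. The step drawn here, read from left to right, is a 1,3-dipolar cycloaddition of a nitrone to an alkyne. Two bonds form, C1-C9 and O2-C5. C1-N3 drops to a single bond. C9-C5 is drawn triple on the left and double on the right. At the transition state the reacting atoms C1, N3, O2, C5 and C9 form a ring of five atoms.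

How high should the barrier be? The forecaster reasoned that the methyl group on C1 would add some resistance and raise the barrier slightly. The forecaster thought that the ring would help by locking the reactive geometry. It reasoned that the unactivated alkyne would offer no strong polarization to lower the barrier. The forecaster concluded that the barrier would sit somewhat above what an activated alkyne would give. For the energy of the whole step, the forecaster argued that an alkyne would release more than an alkene, because its pi bond was weaker and the product kept a double bond. It expected the new bicyclic framework to temper this a little.

Now the calculation: here the level is ωB97M-V/def2-TZVP//B3LYP-D3(BJ)/def2-SVP in the gas phase, energies are told in electronic energy and a barrier is measured from the separated molecules, save where something else is named. The saddle point comes out at a barrier of 14.0 kcal/mol above the separated molecules, in electronic energy at ωB97M-V/def2-TZVP//B3LYP-D3(BJ)/def2-SVP in the gas phase. The blind forecast of 17.0 kcal/mol for the barrier in electronic energy above the separated molecules at ωB97M-V/def2-TZVP//B3LYP-D3(BJ)/def2-SVP in the gas phase proved 3.0 kcal/mol too high.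

Next, the kind of energy. Zero-point energy is the vibrational energy that a molecule keeps even in its lowest state. Including it gives a barrier of 15.8 kcal/mol above the separated molecules, in electronic energy with zero-point energy at ωB97M-V/def2-TZVP//B3LYP-D3(BJ)/def2-SVP in the gas phase. Enthalpy comes next, with a barrier of 14.9 kcal/mol above the separated molecules, in enthalpy at ωB97M-V/def2-TZVP//B3LYP-D3(BJ)/def2-SVP in the gas phase. Free energy gives a barrier of 29.6 kcal/mol above the separated molecules, in free energy (harmonic, 1 atm) at ωB97M-V/def2-TZVP//B3LYP-D3(BJ)/def2-SVP in the gas phase. Treating the low modes after Grimme leads to a barrier of 30.1 kcal/mol above the separated molecules, in free energy (low modes after Grimme, 1 atm) at ωB97M-V/def2-TZVP//B3LYP-D3(BJ)/def2-SVP in the gas phase. Changing the standard state gives a barrier of 27.7 kcal/mol above the separated molecules, in free energy (harmonic, 1 M) at ωB97M-V/def2-TZVP//B3LYP-D3(BJ)/def2-SVP in the gas phase. With the Grimme treatment, the same change gives a barrier of 28.2 kcal/mol above the separated molecules, in free energy (low modes after Grimme, 1 M) at ωB97M-V/def2-TZVP//B3LYP-D3(BJ)/def2-SVP in the gas phase.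

All of that counts from the separated molecules. The complex of the two partners offers a second zero, and there the calculation has a barrier of 22.5 kcal/mol above the complex of the two partners, in electronic energy at ωB97M-V/def2-TZVP//B3LYP-D3(BJ)/def2-SVP in the gas phase. The same zero in free energy gives a barrier of 25.6 kcal/mol above the complex of the two partners, in free energy (harmonic, 1 M) at ωB97M-V/def2-TZVP//B3LYP-D3(BJ)/def2-SVP in the gas phase. Then the gap between the two zeros. Counted from the complex of the two partners the barrier in electronic energy at B3LYP-D3(BJ)/def2-SVP in the gas phase is 11.4 kcal/mol higher than counted from the separated molecules. The depth of the complex is no sharp number here: in a double-zeta basis close partners borrow each other's basis functions, and that lowers both the complex and the transition state by a few kcal/mol against the separated molecules.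

Last, where the step leads. The two sides differ by a reaction energy that comes to -45.4 kcal/mol between the separate, relaxed molecules of the two sides, in electronic energy at ωB97M-V/def2-TZVP//B3LYP-D3(BJ)/def2-SVP in the gas phase. The blind forecast of -42.0 kcal/mol for the reaction energy in electronic energy between the separate, relaxed molecules of the two sides at ωB97M-V/def2-TZVP//B3LYP-D3(BJ)/def2-SVP in the gas phase proved 3.4 kcal/mol too high. The path itself shows a reaction energy that comes to -36.5 kcal/mol between the minima at the two ends of the path, in electronic energy at ωB97M-V/def2-TZVP//B3LYP-D3(BJ)/def2-SVP in the gas phase. The geometry method has a reaction energy that comes to -33.2 kcal/mol between the minima at the two ends of the path, in electronic energy at B3LYP-D3(BJ)/def2-SVP in the gas phase.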